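`CO[C:2](=[CH2:8])[CH-:5][N+:3](C)=[CH2:9]`

A methoxy group sits on C2, a methyl group sits on N3, and C5 between them bears one hydrogen, in the reaction `CO[C:2](=[CH2:8])[CH-:5][N+:3](C)=[CH2:9]>>CO[C:2]1=[CH:5][N:3](C)[CH2:9][CH2:8]1`. As drawn, from left to right, this step is a 1,5-electrocyclisation of a C-vinyl azomethine ylide.

What is the reactant? It is an open chain of five atoms, running C8, C2, C5, N3, C9, with a methylene end at each terminus. C8 is double-bonded to C2, and C9 is double-bonded to N3. N3 carries a formal positive charge and C5 a formal negative charge, so the molecule is neutral overall.

What sits on each atom of the chain? C2 is bonded to the oxygen of the methoxy group, to C5 and to C8. N3 is bonded to the carbon of its methyl group, to C5 and to C9. C8 and C9 each bear two hydrogens and no other group.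

Which atoms meet? The two methylene ends do: C8 and C9 stand at opposite ends of the chain, and C9-C8 is the new bond that forms.

Which of the drawn bonds change their order? N3-C9 drops to a single bond, and C2-C8 drops to a single bond. C5-C2 rises to a double bond.

What is new in the product, `CO[C:2]1=[CH:5][N:3](C)[CH2:9][CH2:8]1`? It has a five-membered ring of four carbons and one nitrogen, closed by C9-C8. The methoxy group now stands on a ring carbon of the double bond, and N3 and C5 carry zero formal charge.

Barriers from the reactant at its lowest located minimum, in electronic energy, in the gas phase, on geometries optimised at B3LYP-D3(BJ)/def2-SVP. This step's barrier reads 14.0 kcal/mol at B3LYP/def2-SVP and 13.2 kcal/mol at B3LYP-D3(BJ)/def2-SVP, a move by -0.8 kcal/mol. That move has a median of -0.5 kcal/mol in its class (49 steps computed alike) and runs from -1.0 kcal/mol to +0.1 kcal/mol in eight of ten: this step lies inside that span. The class's median move, -0.5 kcal/mol, is small: what counts on a next step of this class computed alike is the allowance: the barrier at B3LYP/def2-SVP with the median added came within 0.6 kcal/mol of the barrier at B3LYP-D3(BJ)/def2-SVP in eight of ten or more of these steps. This step's own sum, 13.5 kcal/mol, misses its barrier at B3LYP-D3(BJ)/def2-SVP by 0.3 kcal/mol: within the allowance; without the median added the miss is 0.8 kcal/mol; this step is one of the 49 steps counted.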